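In `C=[C:7]([O:6]C)/[C:5](N)=[CH:4]\C>>C=[C:7]=[C:5](N)[C@@H:4](C)[O:6]C`, C4-O6 forms. In the same step, C7-O6 breaks. A carbon-oxygen bond forms, a carbon-oxygen bond breaks, a carbon-carbon single bond becomes a double bond and a carbon-carbon double bond becomes a single bond: this pattern the step shares with the other members of its class, steps that start from one molecule, all from two public data sets, all recomputed alike. In the steps of one class the same bonds change and the same ones share an atom; the members have at most 10 non-hydrogen atoms.

What are you looking at in the reactant? It is an open chain of five carbons, drawn as a diene. One double bond joins a methylene end to C7, and the other joins C5 to C4. What sits on these atoms? C7 carries the methoxy group through O6, C5 carries the amino group, and C4 carries one hydrogen and a methyl group.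

Which atoms take part in the change? There are four of them: O6, C4, C5 and C7. At the saddle point they form a ring of four atoms. O6 is bonded to C7 in the reactant and to C4 in the product. Meanwhile C5-C4 drops to a single bond and C7-C5 rises to a double bond.

And what is new in the product, an isomer of the reactant? It is an allene, with C7 standing between two double bonds. C4 is now a stereocentre, bearing the methoxy group, a hydrogen and a methyl group.

On geometries from B3LYP-D3(BJ)/def2-SVP throughout: electronic energies in the gas phase, with barriers from the minimum at the reactant end of the path. 92.9 kcal/mol at M06-2X/def2-TZVP, 88.4 kcal/mol at ωB97M-V/def2-TZVP: this step's barrier moves by -4.5 kcal/mol between the two. Among the 302 steps of its class computed alike the median move is -3.6 kcal/mol; between -4.7 kcal/mol and -2.9 kcal/mol lie eight of ten: this step lies inside that span. For a next step computed alike expect the barrier at ωB97M-V/def2-TZVP within 1.1 kcal/mol of its barrier at M06-2X/def2-TZVP plus the class's median: it held in eight of ten or more of these steps. With nothing added this step's barriers at M06-2X/def2-TZVP and at ωB97M-V/def2-TZVP lie 4.5 kcal/mol apart; the class's median added gives a sum of 89.3 kcal/mol, 0.9 kcal/mol away: within the allowance. This step is itself among the 302 steps counted.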